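In `COC(=O)Cc1cc[n:5]cc1.C[C:7](=[O:4])[O:9][OH:3]>>COC(=O)Cc1cc[n+:5]([O-:3])cc1.C[C:7]([OH:4])=[O:9]`, two bonds have to be made, N5-O3 and H3-O4, and two have to be broken, O3-H3 and O3-O9. As drawn, from left to right, this step is an oxidation of a pyridine at nitrogen to its N-oxide by a peracid. On the left, N5 is a member of a ring of six atoms, and the ring carbon opposite N5 bears a methylene that carries the ester group. The peracid is a chain in which C7 is joined to O9, O9 to O3 and O3 to H3, with O4 double-bonded to C7. On the right, O3 stands on N5, with a formal negative charge on O3 and a formal positive charge on N5, and the former H3 stands on O4. In the drawn structures, C7-O4 drops to a single bond and O9-C7 rises to a double bond.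

The saddle point of this step and the minima on both sides were optimised at B3LYP-D3(BJ)/def2-SVP in the gas phase. Every other level discussed here is a single point on those structures. The discussion concerns this one saddle point. How high does it stand above the separated molecules? What energy separates the two sides of the reaction? And how far do these numbers differ from one level to the next?

What follows is electronic energy at B3LYP-D3(BJ)/def2-SVP in the gas phase, with each barrier counted from the separated molecules, wherever nothing else is named. For the saddle point, the calculation finds a barrier of 11.9 kcal/mol at B3LYP-D3(BJ)/def2-SVP in the gas phase, in electronic energy, above the separated molecules. Beside that barrier stands a -25.7 kcal/mol reaction energy at B3LYP-D3(BJ)/def2-SVP in the gas phase, in electronic energy, between the separate, relaxed molecules of the two sides.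

The first of the two single points yields a barrier of 14.4 kcal/mol at B3LYP/6-31G(d)//B3LYP-D3(BJ)/def2-SVP in the gas phase, in electronic energy, above the separated molecules. For the two sides of the step, it yields a -22.3 kcal/mol reaction energy at B3LYP/6-31G(d)//B3LYP-D3(BJ)/def2-SVP in the gas phase, in electronic energy, between the separate, relaxed molecules of the two sides. In electronic energy in the gas phase, the change from B3LYP-D3(BJ)/def2-SVP to B3LYP/6-31G(d)//B3LYP-D3(BJ)/def2-SVP raises the barrier, counted from the separated molecules, by 2.5 kcal/mol.

The second single point brings a barrier of 22.2 kcal/mol at ωB97X-D/def2-TZVP//B3LYP-D3(BJ)/def2-SVP in the gas phase, in electronic energy, above the separated molecules. The two sides of the step are separated there by a -24.4 kcal/mol reaction energy at ωB97X-D/def2-TZVP//B3LYP-D3(BJ)/def2-SVP in the gas phase, in electronic energy, between the separate, relaxed molecules of the two sides. In electronic energy in the gas phase, the change from B3LYP-D3(BJ)/def2-SVP to ωB97X-D/def2-TZVP//B3LYP-D3(BJ)/def2-SVP raises the barrier, counted from the separated molecules, by 10.3 kcal/mol.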